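A: Start at the reactant end, with every bond still as drawn. The molecule is `CC[C:6](=[CH2:2])[N:4](C)/[N:7]=[N:5]\[H]`. N4 carries a methyl group, the vinylic carbon C6 and the nitrogen N7. N7 is doubly bonded to N5, and N5 holds H5. C6 is doubly bonded to the methylene carbon C2 and also bears an ethyl group.

B: And the products?

A: They are `CC/[C:6]([CH3:2])=[N:4]\C` and `[N:5]#[N:7]`. Reading one side against the other, C2-H5 forms, N5-H5 breaks and N4-N7 breaks. In the drawings N7-N5 rises to a triple bond, N4-C6 rises to a double bond, and C6-C2 drops to a single bond.

B: Count the atoms that take part.

A: C2, C6, N4, N7, N5 and H5. That closes a ring of six atoms at the transition state.

B: Then the open questions are these. How high is the barrier? Where on the path does the transition state lie? Does H5 leave N5 as it arrives at C2, or is one event separate from the other?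

A: Conventions come before any number. For the energies, the level is B3LYP-D3(BJ)/def2-SVP in the gas phase and the energies are given in electronic energy, unless something else is named; a barrier is counted from the minimum at the reactant end of the path. For the bonds, charges are IAO charges and bond orders are Wiberg bond orders in the IAO basis.

B: Choose a point on the climb and look at the three sigma bonds: the distance from H5 to C2, the hold of N5 on H5, and the link from N4 to N7.

A: The calculation gives that at 24% of the stretch of the path in which the bonds change the electronic energy at B3LYP-D3(BJ)/def2-SVP in the gas phase is 5.3 kcal/mol above the minimum at the reactant end of the path, with C2-H5 at 1.82 Å (bond order 0.13), N5-H5 at 1.09 Å (0.76), N4-N7 at 1.62 Å (0.80).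

B: Where is the top from there?

A: According to the calculation, the transition state lies at 32% of the stretch of the path in which the bonds change. Its height comes out as a barrier of 5.9 kcal/mol in electronic energy above the minimum at the reactant end of the path at B3LYP-D3(BJ)/def2-SVP in the gas phase. On the same geometries the calculation gives a barrier of 7.2 kcal/mol in electronic energy above the minimum at the reactant end of the path at ωB97M-V/def2-TZVP//B3LYP-D3(BJ)/def2-SVP in the gas phase.

B: Now the hydrogen. It has one partner to leave and one to reach. How do those two bonds relate?

A: The calculation finds that along the path N5-H5 and C2-H5 change together. The midpoints can be named too: N5-H5 reaches half of its change at 47% of the stretch of the path in which the bonds change, and C2-H5 reaches half of its change at 49% of that stretch.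

B: And the nitrogen-nitrogen single bond?

A: For that bond the calculation gives that N4-N7 reaches half of its change at 41% of that stretch.

B: Does the path show any division into parts?

A: In the calculation, along the path the bonds change in one stage.

B: Then go to the product end. Look at whether the former H5 now belongs to C2, how distant N5 is from it, and how distant N7 is from N4.

A: There the calculation gives that at 98% of the stretch of the path in which the bonds change the electronic energy at B3LYP-D3(BJ)/def2-SVP in the gas phase is -44.3 kcal/mol above the minimum at the reactant end of the path, with C2-H5 at 1.10 Å (bond order 0.90), N5-H5 at 2.02 Å (0.03), N4-N7 at 2.20 Å (0.08).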